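Begin with the ring of five reacting atoms at the transition state, and to locate it, read the reaction as drawn: `CC(C)[N-:9]/[N+:1](C)=[N:2]/C.FC(F)(F)[C:3]#[CH:4]>>CC(C)[N:9]1[N:1](C)[N:2](C)[C:3](C(F)(F)F)=[CH:4]1`. Which atoms are they? On the left you have a chain of three nitrogens. N9 carries the isopropyl group and a formal negative charge, N1 carries a methyl group and a formal positive charge, and N2, joined to N1 by a double bond, carries the second methyl group. The other partner is an alkyne: C3 bears the trifluoromethyl group, C4 bears a hydrogen, and a triple bond joins them.

What can you read off the right-hand side? The product is a five-membered ring. Walk around it from N9: N9 to N1, N1 to N2, N2 to C3, C3 to C4, and C4 back to N9. The new bond N2-C3 puts the nitrogen with the methyl group on the carbon with the trifluoromethyl group. The new bond N9-C4 puts the nitrogen with the isopropyl group on the carbon with the hydrogen. What happens at N1? It takes on no new partner: it keeps N9, N2 and its methyl group. Is any bond broken outright? As drawn, none is: every pair of atoms joined in the reactants stays joined in the product. The formal charges of the nitrogen chain are gone from the drawn product, where each ring nitrogen has three single bonds. C3 and C4 stand in the ring joined by a double bond, and C4 keeps its hydrogen.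

How high is the pass to the saddle point of this step?

No structure was relaxed in a solvent: each number there rests on single points at the gas-phase geometries and is set against the gas phase; energies are electronic, at B3LYP-D3(BJ)/def2-SVP, the barrier counted from the complex of the two partners; 0.5 kcal/mol or less counts as about the same. The calculation finds a barrier of 12.5 kcal/mol in the gas phase. In acetonitrile the conductor-like model lowers the barrier by 1.6 kcal/mol and SMD lowers it by 2.1 kcal/mol. In toluene the conductor-like model lowers the barrier by 0.8 kcal/mol and SMD lowers it by 1.1 kcal/mol. Acetonitrile leaves the barrier 0.8 kcal/mol below where toluene leaves it, both in the conductor-like model. The charges are IAO charges. The labelled atoms are the chain nitrogens N9, N1 and N2 and the alkyne carbons C3 and C4; at them N2-C3 and N9-C4 form, N2-N1 drops to a single bond and C3-C4 drops to a double bond. Signs aside, the labelled atoms bear 0.21 e less charge at the transition state than at the reactant end of the path. Take 100 steps computed alike whose labelled atoms bear over 0.10 e less charge, signs aside, at the transition state: acetonitrile in the conductor-like model lowers the barrier in 31 of them, leaves it about the same in 35 and raises it in 34; this step is among the 31 with the lower barrier; in SMD acetonitrile lowers this step's barrier.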